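`F/[CH:3]=[CH:6]/[CH:2]=[CH2:5].C1CC1[CH:9]=[O:8]>>F[C@@H:3]1[CH:6]=[CH:2][CH2:5][O:8][C@@H:9]1C1CC1`

`F/[CH:3]=[CH:6]/[CH:2]=[CH2:5].CC(C)[CH:9]=[O:8]>>CC(C)[C@H:9]1[C@@H:3](F)[CH:6]=[CH:2][CH2:5][O:8]1`

Each of the two reactions drawn here, read from left to right, is a hetero-Diels-Alder reaction of a diene with a heterodienophile.

The cyclopropyl member and the isopropyl member differ at one place: in the cyclopropyl member the aldehyde carries a three-membered carbon ring on C9, and in the isopropyl member it carries a branched isopropyl group on that same carbon. Everything else on the page is shared. The diene is a four-carbon chain with double bonds at C3-C6 and C2-C5, a fluorine on C3 and a methylene end at C5. In each aldehyde, C9 is double-bonded to O8 and also bears one hydrogen. In both reactions, C3-C9 forms and C5-O8 forms. No bond breaks outright. C3-C6 drops to a single bond, C2-C5 drops to a single bond and C9-O8 drops to a single bond, while C6-C2 rises to a double bond. The changed group sits directly on C9, an atom that gains a bond. Each product is a six-membered ring made of O8, C9, C3, C6, C2 and C5, with one oxygen in the ring. The fluorine stays on C3, the cyclopropyl or isopropyl group stays on neighbouring C9, and C5 is now a methylene bound to the ring oxygen.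

The barriers are given in electronic energy, all of them at B3LYP-D3(BJ)/def2-SVP; at 1.0 kcal/mol or less a gap counts as too close to call; the zero of both barriers is the separated molecules; no structure is optimised anew in the solvent model: the geometries are the gas-phase ones.

For the cyclopropyl member the barrier in the gas phase is 24.2 kcal/mol, for the isopropyl member it is 22.1 kcal/mol: the isopropyl member has the lower barrier, by 2.1 kcal/mol.

The cyclopropyl member's barrier stands at 24.8 kcal/mol and the isopropyl member's at 22.9 kcal/mol in a conductor-like polarizable continuum model of toluene; the isopropyl member's is the lower by 1.9 kcal/mol.

Going from the gas phase to the conductor-like model of toluene, the barrier of the cyclopropyl member moves by +0.6 kcal/mol, that of the isopropyl member by +0.8 kcal/mol; with its sign, as the isopropyl member's barrier less the cyclopropyl member's, the gap reads -2.1 kcal/mol and then -1.9 kcal/mol: a move of 0.2 kcal/mol.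

Taking the counted pairs of the class together, 507 pairs of 515 reactions, a barrier's move has a median size of 0.5 kcal/mol, a gap's move one of 0.3 kcal/mol, and eight of ten gaps move by no more than 0.7 kcal/mol; counted over the 355 pairs whose gap is called in the gas phase: the same order in the conductor-like model of toluene in 337, the other order in none, too close to call in 18; this pair is among those counted.

For a further pair of this class, the gap in the conductor-like model of toluene is usually found within 0.7 kcal/mol of the gap in the gas phase; against a gap's 0.3 kcal/mol, a barrier's own median move is 0.5 kcal/mol: more, but not twice as much; these numbers leave aside how near the continuum model comes to the truth.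

For this pair the gap's move is 0.2 kcal/mol: within the 0.7 kcal/mol that covers eight cases of ten; the order of the two holds, with the isopropyl member the lower in the gas phase as in the conductor-like model of toluene.

How often such an estimate holds was counted on some computed cases of the class; for further cases it may hold less often.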